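`O[CH:4](O)[OH:5].C[C:1](O)=[O:2]`

Which of H4-C1, H5-O2, C4-H4 and O5-H5 have to be made, and which broken, in `O[CH:4](O)[OH:5].C[C:1](O)=[O:2]>>O[C:4](O)=[O:5].C[CH:1](O)[OH:2]`? A class here gathers steps in which the same bonds change; in this step a carbon-hydrogen bond forms, a hydrogen-oxygen bond forms, a carbon-hydrogen bond breaks, a hydrogen-oxygen bond breaks, a carbon-oxygen single bond becomes a double bond and a carbon-oxygen double bond becomes a single bond; its fellow members are steps that start from two molecules, from a public data set, recomputed here. Of a structure only the changing bonds, and which of them have an atom in common, decide on membership; 9 non-hydrogen atoms is the largest member's size. Let us take the molecules in turn. On the left you have methanetriol, where C4 carries H4 and three oxygens, among them O5, and O5 carries H5. Beside it you have acetic acid, where C1 carries a methyl group, a hydroxyl group and the doubly bonded O2. What do you make? You make H4-C1 and H5-O2. What do you break? You break C4-H4 and O5-H5. Two hydrogens are handed across: H4 passes from carbon to carbon, H5 from oxygen to oxygen. C4-O5 rises to a double bond, and C1-O2 drops to a single bond. Where do the reacting atoms meet? At the saddle point C1, O2, H5, O5, C4 and H4 form a ring of six atoms. And what do you end up with? You get carbonic acid, whose C4 bears no hydrogen, and a diol, whose C1 now bears the former H4 and whose O2 bears the former H5. The geometries come from B3LYP-D3(BJ)/def2-SVP; the barriers, electronic energies in the gas phase, count from the separated molecules. This step's barrier reads 25.8 kcal/mol at B3LYP-D3(BJ)/def2-SVP and 35.8 kcal/mol at ωB97M-V/def2-TZVP, a move by +10.0 kcal/mol. Of its class 30 steps are computed alike: for them that move has a median of +9.1 kcal/mol, and eight of ten lie between +8.1 kcal/mol and +10.1 kcal/mol: this step lies inside that span. Take the barrier at B3LYP-D3(BJ)/def2-SVP of a next step computed alike and add the median of its class; the barrier at ωB97M-V/def2-TZVP should lie within 1.0 kcal/mol of that: eight of ten or more of the counted steps lay inside. With nothing added this step's barriers at B3LYP-D3(BJ)/def2-SVP and at ωB97M-V/def2-TZVP lie 10.0 kcal/mol apart; the class's median added gives a sum of 34.9 kcal/mol, 0.9 kcal/mol away: within the allowance. The 30 steps counted include this step.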